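The forecaster saw the drawn reaction, the bonds that change, the level and the medium. It saw no number from the calculation, so every energy and every length was still hidden from it.

The drawing is `COC[CH2:8][OH:6].C1CC1[CH:4]=[O:9]>>COC[CH:8]=[O:6].C1CC1[CH2:4][OH:9]`. The step drawn here, read from left to right, is an uncatalysed transfer of two hydrogens from an alcohol to a carbonyl group. Partner A is `COC[CH2:8][OH:6]`, which bears O6, H8, H6 and C8, and partner B is `[O:9]=[CH:4]C1CC1`, which bears C4 and O9.

In partner A, C8 carries H8 and O6, O6 carries H6, and a methoxy group stands on the neighbouring carbon. Partner B has a cyclopropyl group, a ring of three carbons. That ring stands on C4, which is doubly bonded to O9. Reading across the arrow, H8-C8 and O6-H6 break, H8-C4 and H6-O9 form, C8-O6 gains double-bond character and C4-O9 drops to a single bond.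

The forecaster reasoned that with no Lewis acid to polarise the carbonyl and hold the two oxygens, the barrier should be high. It reasoned that the methoxy group should make C8 a poorer hydride donor. The cyclopropyl group was expected to make C4 a poorer hydride acceptor. The forecaster concluded that both effects would push the barrier up. The forecaster pictured H8 roughly midway between C8 and C4. It pictured H6 as shared between the two oxygens, with O6-H6 clearly stretched. With a slightly uphill step, the transition state should be central.

Now to the calculation. What follows is electronic energy at ωB97M-V/def2-TZVP on geometries from B3LYP-D3(BJ)/def2-SVP in the gas phase, with each barrier counted from the complex of the two partners, wherever nothing else is named.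

The price of getting each partner ready for the transfer comes first: the electronic distortion energy of partner A at B3LYP-D3(BJ)/def2-SVP in the gas phase, 55.7 kcal/mol, is larger than that of partner B, 16.4 kcal/mol. Against that stands an electronic interaction energy of -47.7 kcal/mol between the two distorted partners at the transition state at B3LYP-D3(BJ)/def2-SVP in the gas phase. The 55.7 kcal/mol of electronic energy to distort partner A, the 16.4 kcal/mol of electronic energy to distort partner B and the electronic interaction energy of -47.7 kcal/mol between them add up to the barrier of 24.4 kcal/mol in electronic energy above the separated molecules at B3LYP-D3(BJ)/def2-SVP in the gas phase.

For the step as a whole, the calculation gives a 36.6 kcal/mol barrier at ωB97M-V/def2-TZVP//B3LYP-D3(BJ)/def2-SVP in the gas phase, in electronic energy, above the complex of the two partners. The blind forecast of 43.0 kcal/mol for the barrier in electronic energy above the complex of the two partners at ωB97M-V/def2-TZVP//B3LYP-D3(BJ)/def2-SVP in the gas phase turned out 6.4 kcal/mol too high.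

Next comes the geometry of the two moving hydrogens. The new bond to carbon has H8-C4 at 1.11 Å at the product end of the path and H8-C4 at 1.34 Å at the transition state. The forecast of 1.40 Å for H8-C4 turned out 0.06 Å too long, which counts as a hit. On the other side of H8, the optimised structure has H8-C8 at 1.32 Å.

For the hydroxyl bond, the path has O6-H6 at 0.97 Å at the reactant end of the path and O6-H6 at 1.24 Å at the transition state. The forecast of 1.18 Å for O6-H6 turned out 0.06 Å too short, which counts as a hit. At the receiving oxygen, the same structure has H6-O9 at 1.16 Å.

Lengths are one way to look at the saddle point, and electrons are another. The bond orders are of Wiberg's kind, in the IAO basis and the charges are IAO charges, at B3LYP-D3(BJ)/def2-SVP.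

Charge passes between the molecules: partner A has given up 0.18 e of charge at the transition state, and partner B has taken up 0.18 e of charge at the transition state. At the carbonyl carbon the calculation has 0.28 e on C4 at the reactant end of the path and 0.15 e on C4 at the transition state. On the orbital side, the gap from the HOMO of partner B to the LUMO of partner A at B3LYP-D3(BJ)/def2-SVP, 8.2 eV, is larger than the gap from the HOMO of partner A to the LUMO of partner B at B3LYP-D3(BJ)/def2-SVP, 6.5 eV.

Turning to the bonds themselves, the bond order of H8-C4 at the transition state, 0.46, and that of H6-O9, 0.48, are about the same. For the two bonds being broken, the bond order of H8-C8 at the transition state, 0.46, is larger than that of O6-H6, 0.40.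

Percentages make these bond orders easier to read. H8-C4 has made 49% of its change in bond order at the transition state, and H8-C8 has made 50% of its change in bond order. H6-O9 has made 57% of its change in bond order, and O6-H6 has made 56% of its change in bond order. At the transition state, H8-C8 and H8-C4 are about equally far along, and H6-O9 and O6-H6 are about equally far along at the transition state. The path runs in one stage, and along the path H6-O9 and H8-C4 change together. On average the four forming and breaking bonds stand at 53% of their change in bond order at the transition state. The blind forecast that the transition state would be central holds: the transition state is central.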